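`F[C@H:4]([O:7][CH:8]=[CH2:1])[CH:2]=[CH2:9]>>F/[CH:4]=[CH:2]/[CH2:9][CH2:1][CH:8]=[O:7]`

`C[Si](C)(C)O[C@@H:4]([O:7][CH:8]=[CH2:1])[CH:2]=[CH2:9]>>C[Si](C)(C)O/[CH:4]=[CH:2]/[CH2:9][CH2:1][CH:8]=[O:7]`

Taken from left to right as drawn, the one reaction is a Claisen-type [3,3]-sigmatropic rearrangement of an allyl vinyl or allyl aryl ether, sulfide or amine and so is the other.

In the fluoro member and in the trimethylsiloxy member alike, the same six labelled atoms carry the change: C1, C8, O7, C4, C2 and C9. The left-hand side of each reaction is a single molecule, an ether. There O7 joins C4 to C8, C8 is double-bonded to C1, and C4 also bears C2, which is double-bonded to C9. The right-hand side of each is a single open-chain aldehyde, with O7 as its carbonyl oxygen on C8. The chain runs from C8 through C1 and C9 to C2, and it ends at C4. The right-hand side has the new bond C1-C9, and O7-C4 is gone. C8-O7 rises to a double bond and so does C4-C2, while C1-C8 drops to a single bond and so does C2-C9. The one group that is changed stands on C4: a fluorine atom in the fluoro member, and a trimethylsiloxy group, attached through its own oxygen, in the trimethylsiloxy member. On the left-hand side this group sits on an atom of the O7-C4 bond that breaks. On the right-hand side it sits on the same atom, C4, now a carbon of the C4-C2 double bond.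

Which member has the lower, that is the more negative, reaction energy is said only for differences above 1.0 kcal/mol; the structures of reactants and products were optimised once, in the gas phase, and both media use them; the reaction energies compared are electronic ones, from the single level B3LYP-D3(BJ)/def2-SVP; one definition serves both members: right-hand side less left-hand side, taken between the reactant and the product, each at its lowest located minimum.

Taken in the gas phase, the reaction energy is -13.2 kcal/mol in the fluoro member's case and -15.9 kcal/mol in the trimethylsiloxy member's; the two differ by 2.7 kcal/mol, with the trimethylsiloxy member the lower.

The fluoro member's reaction energy in a conductor-like polarizable continuum model of toluene amounts to -13.7 kcal/mol, the trimethylsiloxy member's to -17.3 kcal/mol: a difference of 3.6 kcal/mol, and the trimethylsiloxy member lies lower.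

The difference, the trimethylsiloxy member's reaction energy less the fluoro member's, is itself a reaction energy: that of a formal exchange, the trimethylsiloxy member's reaction run forwards and the fluoro member's run backwards.

As the medium changes, the fluoro member's reaction energy shifts by -0.5 kcal/mol, the trimethylsiloxy member's by -1.4 kcal/mol; with its sign, the difference is -2.7 kcal/mol before and -3.6 kcal/mol after the change, 0.9 kcal/mol apart.

The count for this class covers 1,477 pairs built from 1,515 reactions: signs aside, the median is 0.6 kcal/mol for a reaction energy's shift and 0.3 kcal/mol for a difference's change, and 0.6 kcal/mol bounds the change in eight pairs out of ten; a lower member can be named in the gas phase in 1,083 pairs: in the conductor-like model of toluene the same member is lower in 1,015, the other in none, and the call is too close in 68; this pair is part of that count.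

For one more pair from the class, the difference in the gas phase serves as the estimate in the conductor-like model of toluene, to within 0.6 kcal/mol eight times out of ten; the ranking is kept in 1,015 of 1,083 ranked pairs; one reaction energy alone shifts by 0.6 kcal/mol in the median, at least double the 0.3 kcal/mol of a difference; the accuracy of the continuum model is not what these counts test.

In this pair the difference changes by 0.9 kcal/mol, outside the rule's 0.6 kcal/mol; the trimethylsiloxy member stays the lower member, in the gas phase and in the conductor-like model of toluene.

How often such an estimate holds was counted on some computed cases of the class; for further cases it may hold less often.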